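`[BH3-:7][NH3+:8].COc1cccc([C:1](C(F)(F)F)=[O:6])c1>>[BH2:7][NH2:8].COc1cccc([C@@H:1](C(F)(F)F)[OH:6])c1`

`[BH3-:7][NH3+:8].CC(C)(C)[C:1](C(F)(F)F)=[O:6]>>[BH2:7][NH2:8].CC(C)(C)[C@@H:1](C(F)(F)F)[OH:6]`

The pair shown is made of two reactions of a single class: each time, from left to right as drawn, a transfer of two hydrogens from an amine borane to a carbonyl group.

One group separates the two structures: the 3-methoxyphenyl member has a 3-methoxyphenyl group on C1, and the tert-butyl member has a tert-butyl group there. The left-hand side of each reaction holds two molecules. One is the amine borane, the same in both members, with B7 bonded to N8, H7 on B7 and H8 on N8; B7 is drawn with a formal negative charge and N8 with a formal positive one. The other is a ketone, in which C1 is double-bonded to O6 and carries a trifluoromethyl group beside the varied group. The right-hand side also holds two molecules: one contains B7 and N8, both without formal charge, and the other is an alcohol. For both members, H8-O6 and H7-C1 form, while H8-N8 and B7-H7 break. C1-O6 drops to a single bond. On each side the varied group stands directly on C1, an atom whose bonds change. In the 3-methoxyphenyl member a ring carbon makes that attachment, and the methoxy group lies further off, meta to that carbon on the ring. In the tert-butyl member the attachment runs through the central carbon of the group, which bears three methyl groups.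

For both members the reaction energy is taken between the separate, relaxed molecules of the two sides, right-hand side less left-hand side; what is compared throughout is the reaction energy at B3LYP-D3(BJ)/def2-SVP in the gas phase; lower means more negative or less positive, and a lower member is named only where the two differ by more than 1.0 kcal/mol; the same structures, optimised at B3LYP-D3(BJ)/def2-SVP, are used for both kinds of energy, and the harmonic frequencies come from that level; in the zero-point-corrected energy each molecule's electronic energy is raised by the zero-point energy of its harmonic vibrations.

In electronic energy the 3-methoxyphenyl member shows a reaction energy of -23.2 kcal/mol, the tert-butyl member one of -26.5 kcal/mol: a difference of 3.3 kcal/mol, and the tert-butyl member lies lower.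

The reaction energies in the zero-point-corrected energy are -22.2 kcal/mol (the 3-methoxyphenyl member) and -25.1 kcal/mol (the tert-butyl member); the difference comes to 2.9 kcal/mol, and the lower value belongs to the tert-butyl member.

The difference, the tert-butyl member's reaction energy less the 3-methoxyphenyl member's, is itself a reaction energy: that of a formal exchange, the tert-butyl member's reaction run forwards and the 3-methoxyphenyl member's run backwards.

The step from electronic energy to the zero-point-corrected energy changes the reaction energy of the 3-methoxyphenyl member by +1.0 kcal/mol and that of the tert-butyl member by +1.4 kcal/mol: the difference goes from -3.3 kcal/mol to -2.9 kcal/mol, a change of 0.4 kcal/mol.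

For this class the count runs over 275 pairs, which draw on 255 reactions: a reaction energy shifts by 1.6 kcal/mol in the median, a difference by 0.2 kcal/mol (sizes only); eight in ten differences change by 0.4 kcal/mol at most; ranking is possible in electronic energy for 200 pairs: in the zero-point-corrected energy the ranking comes out the same in 188, opposite in none, too close to call in 12; the pairs counted for the class include this pair.

In the case of one more pair from this class, the difference in electronic energy is kept as the estimate in the zero-point-corrected energy, with 0.4 kcal/mol either way covering eight cases out of ten; the lower member stays the lower in 188 of 200 pairs that can be ranked; one reaction energy alone shifts by 1.6 kcal/mol in the median, at least double the 0.2 kcal/mol of a difference; what is measured is the change of the kind of energy, not the error of the harmonic treatment.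

The rule, applied to this pair, misses by 0.4 kcal/mol, within the 0.4 kcal/mol allowed; the ranking is the same both times: the tert-butyl member lies lower in electronic energy and in the zero-point-corrected energy.

How often such an estimate holds was counted on some computed cases of the class; for further cases it may hold less often.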